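Look at what you have on the board: a ketone group and a primary amide group, their carbonyl carbons joined through a two-carbon link, and a methyl group on the link carbon next to the ketone: `C[C:3](=O)[CH:2](C)[CH2:9][C:4](N)=O>>C[CH:2]=[CH2:9].C[C:3](=O)[C:4](N)=O`. A carbon-carbon bond forms, two carbon-carbon bonds break and a carbon-carbon single bond becomes a double bond: this step and the other members of its class, steps that start from one molecule, taken from two public data sets and computed anew, share this pattern of bonds. In the steps of one class the same bonds change and the same ones share an atom; the members have at most 10 non-hydrogen atoms.

Which atoms carry all this? C3 is the ketone carbon, with its oxygen and a methyl group. C4 is the amide carbon, with its oxygen and its amino group. Between them lie C2, a carbon with one hydrogen and a methyl group, and C9, a methylene carbon. Where does the new bond go? C4-C3 forms and joins the two carbonyl carbons directly. What has to give way for it? C2-C3 breaks and C9-C4 breaks. C2-C9 rises to a double bond. At the saddle point, C2, C3, C4 and C9 form a ring of four atoms. What comes out? Two molecules: propene, whose double bond is C2-C9, with the methyl group on C2 and two hydrogens on C9; and a molecule in which the ketone carbon and the amide carbon are now neighbours.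

In this class one molecule passes through the saddle point; level, geometries and harmonic frequencies: B3LYP-D3(BJ)/def2-SVP, gas phase; both barriers count from the minimum at the reactant end of the path. No vibration is ever at rest; what all of them keep at absolute zero is the zero-point energy, and its change enters the barrier. This step's barrier: 84.6 kcal/mol in electronic energy, 82.4 kcal/mol with zero-point energy; the correction is -2.2 kcal/mol. The class is counted over 406 steps: their median correction is -2.8 kcal/mol, and four in five of them fall between -3.8 kcal/mol and -2.0 kcal/mol; the step told here lies inside that range. With only the electronic barrier of a further step in hand: take off 2.8 kcal/mol, keep 1.0 kcal/mol as margin; at least four of five counted steps lay inside. 84.6 kcal/mol less 2.8 kcal/mol leaves 81.8 kcal/mol; computed: 82.4 kcal/mol; the gap, 0.6 kcal/mol, lies inside the margin.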